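`CO[c:1]1o[cH:5][cH:2][cH:8]1.CCC/[CH:6]=[N:3]/C`

Start with what sits around the reacting atoms. In the furan, C1 carries a methoxy group and is bonded to the ring oxygen, while C5, on the other side of that oxygen, carries only hydrogen. In the imine, C6 carries a propyl chain and N3 carries a methyl group. The reaction as drawn is `CO[c:1]1o[cH:5][cH:2][cH:8]1.CCC/[CH:6]=[N:3]/C>>CCC[C@@H:6]1[C@@H:5]2O[C@@:1](OC)([CH:8]=[CH:2]2)[N:3]1C`.

As drawn, from left to right, this step is a hetero-Diels-Alder reaction of a diene with a heterodienophile.

C5-C6 and C1-N3 are the two bonds that form, and the ring oxygen ends up as a one-atom bridge. C2-C8 rises to a double bond, and C6-N3 drops to a single bond. The reacting atoms form a ring of six atoms at the transition state, on the exo path.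

From the structures one would expect the methoxy group to push electron density into the furan ring. That push should ease the climb. The forecaster reasoned that the imine had no acid or electron-withdrawing group to activate it. It also reasoned that the furan would have to give up its ring stabilisation. The forecaster judged the barrier from that balance, with no catalyst present. For the overall energy, it reasoned that two new single bonds would replace two pi bonds. It expected the lost ring stabilisation to offset part of that gain. It thought a carbon-nitrogen pi bond would cost more to give up than a carbon-carbon one. It expected some stabilisation in the product from the two oxygens and the nitrogen on C1. The forecaster concluded that the step would run mildly downhill.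

To put figures on all this, energies are given in electronic energy at ωB97M-V/def2-TZVP//B3LYP-D3(BJ)/def2-SVP in the gas phase and a barrier is counted from the separated molecules, unless something else is named. The calculation arrives at a barrier of 21.7 kcal/mol at ωB97M-V/def2-TZVP//B3LYP-D3(BJ)/def2-SVP in the gas phase, in electronic energy, above the separated molecules. The blind forecast of 29.0 kcal/mol for the barrier in electronic energy above the separated molecules at ωB97M-V/def2-TZVP//B3LYP-D3(BJ)/def2-SVP in the gas phase was 7.3 kcal/mol too high.

That figure is for the bare electronic energy, so the next question is what the other kinds of energy say. With zero-point energy included, the step shows a barrier of 23.2 kcal/mol at ωB97M-V/def2-TZVP//B3LYP-D3(BJ)/def2-SVP in the gas phase, in electronic energy with zero-point energy, above the separated molecules. The enthalpy of activation is the heat content of the transition state minus that of the separated molecules. For this step we get a barrier of 22.4 kcal/mol at ωB97M-V/def2-TZVP//B3LYP-D3(BJ)/def2-SVP in the gas phase, in enthalpy, above the separated molecules. Alongside it, the barrier, counted from the separated molecules, moves by 0.7 kcal/mol when enthalpy takes the place of electronic energy at B3LYP-D3(BJ)/def2-SVP in the gas phase: the two values count as about the same.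

Free energy is the kind a synthetic chemist tends to reach for, and here it comes to a barrier of 36.9 kcal/mol at ωB97M-V/def2-TZVP//B3LYP-D3(BJ)/def2-SVP in the gas phase, in free energy (harmonic, 1 atm), above the separated molecules. The barrier, counted from the separated molecules, rises by 15.2 kcal/mol when free energy (harmonic, 1 atm) takes the place of electronic energy at B3LYP-D3(BJ)/def2-SVP in the gas phase. Treating the low modes after Grimme brings a barrier of 37.4 kcal/mol at ωB97M-V/def2-TZVP//B3LYP-D3(BJ)/def2-SVP in the gas phase, in free energy (low modes after Grimme, 1 atm), above the separated molecules. Changing the standard state brings a barrier of 35.0 kcal/mol at ωB97M-V/def2-TZVP//B3LYP-D3(BJ)/def2-SVP in the gas phase, in free energy (harmonic, 1 M), above the separated molecules. With both changes made, the step shows a barrier of 35.5 kcal/mol at ωB97M-V/def2-TZVP//B3LYP-D3(BJ)/def2-SVP in the gas phase, in free energy (low modes after Grimme, 1 M), above the separated molecules.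

Now to where the step leads. The bicyclic product lies at a reaction energy of -9.2 kcal/mol at ωB97M-V/def2-TZVP//B3LYP-D3(BJ)/def2-SVP in the gas phase, in electronic energy, between the separate, relaxed molecules of the two sides. The blind forecast of -7.0 kcal/mol for the reaction energy in electronic energy between the separate, relaxed molecules of the two sides at ωB97M-V/def2-TZVP//B3LYP-D3(BJ)/def2-SVP in the gas phase was 2.2 kcal/mol too high. The path itself has a reaction energy of -4.6 kcal/mol at ωB97M-V/def2-TZVP//B3LYP-D3(BJ)/def2-SVP in the gas phase, in electronic energy, between the minima at the two ends of the path. The geometry method has a reaction energy of 1.5 kcal/mol at B3LYP-D3(BJ)/def2-SVP in the gas phase, in electronic energy, between the minima at the two ends of the path.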